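`c1cncc(-c2ccc[n:5][c:4]2[N:7]=[N+:9]=[N-:3])c1`

A: Begin with the atoms around the azide group. C4 is a carbon of a pyridine ring, and N5, the nitrogen of that ring, is bonded directly to it. The azide group sits on C4 through N7, and the chain runs on from N7 to N9 and ends at N3. As drawn, N9 carries a positive formal charge and N3 a negative one. The other ring neighbour of C4 bears a second pyridine ring.

B: So C4 holds both N5 and N7, and the chain ends at N3, two atoms beyond N7. Which atoms does the reaction link? Write the step out.

A: The step as drawn: `c1cncc(-c2ccc[n:5][c:4]2[N:7]=[N+:9]=[N-:3])c1>>c1cncc(-c2ccc[n:5]3[n:3][n:9][n:7][c:4]23)c1`

The step drawn here, read from left to right, is an azide-tetrazole ring closure.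

B: Which bonds change?

A: In what follows, bond orders are Wiberg bond orders in the IAO basis. N5-N3 forms. C4-N7 gains double-bond character, and N7-N9 drops to a single bond. The product has a new five-membered ring, fused to the old pyridine ring and holding four nitrogens and one carbon. The second pyridine ring stays where it was drawn, on its carbon.

B: Then the open questions are these. How high is the barrier on the way from the azide to the closed ring? Where on the stretch in which the bonds change does the transition state lie? And how many stages does the path have?

A: Let us walk it from the reactant end. Barriers are counted from the minimum at the reactant end of the path; unless something else is named they are given in electronic energy, in the gas phase, at B3LYP-D3(BJ)/def2-SVP.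

B: Take the pair that has to bond, N5 and N3. Where do they stand on the ascent?

A: At 23% of the stretch of the path in which the bonds change the electronic energy at B3LYP-D3(BJ)/def2-SVP in the gas phase is 17.7 kcal/mol above the minimum at the reactant end of the path, with N5-N3 at 2.23 Å (bond order 0.22).

B: Now the top of the climb. How high is it?

A: The calculation finds a 19.3 kcal/mol barrier in electronic energy above the minimum at the reactant end of the path at B3LYP-D3(BJ)/def2-SVP in the gas phase. Beside it stands a 19.5 kcal/mol barrier in electronic energy above the minimum at the reactant end of the path at ωB97M-V/def2-TZVP//B3LYP-D3(BJ)/def2-SVP in the gas phase.

B: And its place on the path?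

A: The transition state comes at 45% of the stretch of the path in which the bonds change. Judged by how far the bond changes have come, the transition state is early.

B: What about the stages?

A: The path runs in one stage.

B: Past the saddle, back to the same pair. Where do N5 and N3 stand now?

A: At 76% of the stretch of the path in which the bonds change the electronic energy at B3LYP-D3(BJ)/def2-SVP in the gas phase is 13.3 kcal/mol above the minimum at the reactant end of the path, with N5-N3 at 1.67 Å (bond order 0.83). The point at 76% of that stretch is not the path's end: its energy stands 14.6 kcal/mol above the minimum at the product end of the path. The step shows a -1.3 kcal/mol reaction energy in electronic energy between the minima at the two ends of the path at B3LYP-D3(BJ)/def2-SVP in the gas phase.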